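Every bond stays in place across this step, and the start and the end carry one and the same drawing. You asked what actually moves in these two molecules, and the answer starts from that fact: all that is left is a rotation about one bond. The step, each time, is a turn around the bond that joins two aromatic rings, through the flat form. Take case A, `Cc1ccc(C)c(N2CCN([C:5](=O)[c:4]3oc(C)[n:3][c:7]3-[c:2]3[c:8]([Cl:1])ccc[cH:9]3)CC2)c1`, where C7 of an oxazole ring holds C2 of a chlorophenyl ring, with a piperazine amide on the oxazole and a dimethylphenyl group at the far end of the piperazine. Then take case B, `Nc1s[c:12](C(c2ccccc2Cl)=[O:10])[c:18](-[c:17]2[cH:13]ccc[c:15]2[Cl:16])[n:11]1`, where C18 of a thiazole ring holds C17 of a chlorophenyl ring, with an amino group on the thiazole. The neural network potential OrbMol v2 provided both geometries and energies. Start every reading of this kind the same way: find the bond joining the rings, then list the atoms flanking it on each ring, for those are the atoms that must slip past one another. Around C7-C2 of case A, N3 is bare, C4 bears an acyl carbon, C9 bears a hydrogen and C8 bears a chlorine. Of the four atoms beside the axis of case B, C13 bears a hydrogen, C15 bears a chlorine, N11 is bare and C12 bears an acyl carbon. Put those two lists side by side and the same kinds of neighbour appear in both: that is what is alike at the moving part. The difference there lies one step out. The acyl carbon C5 in case A is an amide carbon bonded to a piperazine nitrogen, while the acyl carbon in case B is a ketone carbon carrying O10 and another chlorophenyl ring. The azole rings differ as well, with oxygen bonded to C4 and sulfur bonded to C12. Now follow the rotation one molecule at a time, and watch which edge meets which. Going through the plane brings C4 of case A past C9 and N3 past C8. The twist about C7-C2 of case A is about 60° at the start, 2° at the saddle and about 60° at the end. At the saddle point the torsion C4-C7-C2-C8 of case A comes to 180°. Where C4 of case A passes C9, the nearest approach is C5···H9 at 2.35 Å. On the edge where N3 of case A faces C8, the closest contact at the saddle point is N3···Cl1 at 2.93 Å. C7-C2 of case A moves from 1.47 Å through 1.48 Å at the transition state to 1.47 Å. The angle C7-C2-C9 of case A is 120° at the start, 118° at the transition state and 120° at the end. Turn to the other drawing and read it in the same order. Going through the plane brings C15 of case B past N11 and C13 past C12. The twist about C17-C18 of case B reads 4° in the transition structure, against about 60° at the start and about 70° at the end. At the saddle point the torsion C15-C17-C18-C12 of case B comes to -173°. At the transition state, where C15 of case B meets N11, Cl16···N11 is down to 2.84 Å. On the edge where C13 of case B faces C12, the closest contact at the transition state is H13···O10 at 1.97 Å. C17-C18 of case B goes from 1.48 Å at the start to 1.49 Å at the transition state and to 1.48 Å at the end. At the start the angle C13-C17-C18 of case B is 118°, at the transition state 119°, at the end 120°. Those are the geometries, and energies come next, with one caution about their origin going first. The potential imitates ωB97M-V/def2-TZVPD. With that in mind, here is the frame for every energy below. Gas-phase electronic energy is meant, counted from the starting form. The two profiles hold a saddle point 5.1 kcal/mol above the start for case A and a saddle point 10.6 kcal/mol above the start for case B. Each barrier comes from one starting conformer only. The second minimum of case A sits 1.1 kcal/mol above the first. End minus start of case B is 0.4 kcal/mol, too little to call one the lower. The first profile also gives a barrier of 4.0 kcal/mol for the way back of case A. From case A to case B the barrier goes up by 5.5 kcal/mol. Read that figure with the drawings beside you: the piperazine arm of case A and the amino group of case B sit away from the junction. These molecules differ in more than the groups beside the axis. One last point concerns the path itself. One transition state was computed for each molecule, and more may exist.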